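Begin at the reactant end of the path, before any bond has started to change: one molecule, with its ring intact. The step as drawn is `CC(=O)c1ccc([C@H:8]2[CH2:4][C:6](=O)[O:3]2)cc1>>CC(=O)c1ccc([CH:8]=[CH2:4])cc1.O=[C:6]=[O:3]`. The step drawn here, read from left to right, is a loss of carbon dioxide from a beta-lactone ([2+2] cycloreversion to an alkene).

On the left stands a single molecule, `CC(=O)c1ccc([C@H:8]2[CH2:4][C:6](=O)[O:3]2)cc1`; on the right stand two, `[CH2:4]=[CH:8]c1ccc(C(C)=O)cc1` and `O=[C:6]=[O:3]`. The molecule on the left contains a four-membered ring, and a six-membered benzene ring is attached to it. Going round the four-membered ring, one meets C8, C4, C6 and O3, and O3 is bonded back to C8. C8 carries one hydrogen and the benzene ring, and it is drawn with a defined configuration. C4 is a methylene carbon, with two hydrogens and no other substituent. C6 is a carbonyl carbon: it holds an oxygen outside the ring by a double bond, and its other two bonds go to C4 and O3. O3 is the ring oxygen of the ester linkage, bonded to C6 and C8. Of the four reacting atoms, C8 alone bears a carbon substituent outside the ring. The benzene ring carries an acetyl group para to C8, and the connectivity of that group is the same on both sides of the arrow.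

Two bonds break in this step, and they lie on opposite sides of the four-membered ring. C4-C6 breaks, separating the methylene carbon from the carbonyl carbon. C8-O3 breaks, separating the carbon on the benzene ring from the ring oxygen. The two fragments are therefore C8 with C4, and C6 with O3 and the carbonyl oxygen. C4-C8 rises to a double bond, and C8 and C4 then form the vinyl group on the benzene ring, para to the acetyl group. C8 keeps its hydrogen, C4 keeps both of its hydrogens, and C8 no longer carries a defined configuration. O3-C6 rises to a double bond, and C6 then stands between two doubly bonded oxygens as carbon dioxide.

A bond's progress is the share made of its change in Wiberg bond order from end to end of the path; the energies, electronic, in the gas phase, at B3LYP-D3(BJ)/def2-SVP, count from the minimum at the reactant end of the path. 33.3 kcal/mol is the barrier, -16.4 kcal/mol the reaction energy. At the saddle point C4-C6 measures 1.73 Å (bond order 0.63) and C8-O3 measures 2.23 Å (bond order 0.17). The 142 steps of its class, computed alike, have a median of 59% for how far the two breaking bonds have come at the saddle point, and eight of ten lie between 57% and 60%; here it is 58% on the mean: this step lies at the lower edge of that span, within a point of its end. Halved at the median of their reaction energies, -14.7 kcal/mol, these steps show a median of 59% at the saddle points of the more downhill half and of 59% in the other half: within a point of each other: in this class the two halves do not part; this step is of the more downhill half. Three classes computed alike, in the order of their median reaction energies, each with that median and with the median of how far the bonds have come at its saddle points: a 1,3-dipolar cycloaddition of an azide to an alkyne, 145 steps: -66.6 kcal/mol, 22%; this step's class, 142 steps: -14.7 kcal/mol, 59%; a loss of carbon dioxide from a 1,3,4-oxathiazol-2-one to a nitrile sulfide, 44 steps: +8.6 kcal/mol, 62%. Over the steps of this step's class the bond in C4-C6's place is the further along at the saddle point in 0 of every 100, the one in C8-O3's place in 98; in 2 the two are level or no call can be made; in this step C8-O3 is the further along. A next step of this step's class has 2 points to allow for around the class's median: eight of ten or more of its steps keep within that. B3LYP-D3(BJ)/def2-SVP puts this step's barrier too low: on the same geometries ωB97M-V/def2-TZVP gives 40.3 kcal/mol. At ωB97M-V/def2-TZVP the median reaction energy for the loss of carbon dioxide from a 1,3,4-oxathiazol-2-one to a nitrile sulfide would be about +18 kcal/mol in place of +8.6 kcal/mol.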